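`c1ccc([C:2]#[N+:5][N-:10][C:3]2=[C:4]([CH3:8])CCC2)cc1`

H8-C2 has to be made and H8-C8 has to be broken in `c1ccc([C:2]#[N+:5][N-:10][C:3]2=[C:4]([CH3:8])CCC2)cc1>>c1ccc(/[CH:2]=[N:5]/[N:10]=[C:3]2/CCC[C:4]2=[CH2:8])cc1`. As drawn, from left to right, this step is a [1,6] shift of hydrogen from a methyl group, cis to the dipole on the far carbon of the vinyl group, to the nitrile carbon of an N-vinyl nitrile imine, giving an azine. This shift is one of two rival steps of this nitrile imine, and this calculation does not show it to beat the other, ring closure to a 4H-pyrazole.

Left side first, read along the chain. A phenyl group sits on C2, C2 is triple-bonded to N5, N5 is single-bonded to N10, and N10 is single-bonded to C3. N5 carries the formal positive charge and N10 the formal negative charge. C2 has just two partners here, N5 and the phenyl ring carbon, and bears no hydrogen. C3 and C4 are the two carbons of a ring double bond. That ring is a five-membered carbocycle, closed by three methylene groups. C3 holds N10, C4 holds C8, and C8 is a methyl group with H8 as one of its three hydrogens.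

Now the right side, an isomer of the left with no formal charges on either nitrogen. H8 passes from C8 to C2. C2 is now a methine carbon holding the phenyl group, the former H8 and N5. N5-C2 is a triple bond on the left and a double bond on the right. C3-N10 rises to a double bond. C4-C3 drops to a single bond. C8-C4 rises to a double bond, and C8 ends as a terminal methylene group with two hydrogens. Note the two neighbouring ring carbons on this side: C3 is double-bonded to a nitrogen outside the ring, and C4 is double-bonded to a carbon outside the ring.

All energies are electronic energies in the gas phase; both levels are run on one set of geometries, from B3LYP-D3(BJ)/def2-SVP; by reaction energy is meant the difference between the reactant and the product, each at its lowest located minimum. For this step the calculation gives a reaction energy of -21.0 kcal/mol at B3LYP-D3(BJ)/def2-SVP and of -28.2 kcal/mol at ωB97M-V/def2-TZVP; the shift is -7.2 kcal/mol. For this class (99 counted steps), shifts run from -8.6 kcal/mol to -5.9 kcal/mol in eight cases of ten, with a median of -7.2 kcal/mol; among those counted, this step lies inside that span. On a further step of the class, its reaction energy at B3LYP-D3(BJ)/def2-SVP less 7.2 kcal/mol stands for the one at ωB97M-V/def2-TZVP, give or take 1.4 kcal/mol, as far as that span reaches from the median; the margin is on the shift between the two levels alone, not on how accurate either level is. On this step -21.0 kcal/mol less 7.2 kcal/mol gives -28.2 kcal/mol, which is the value computed at ωB97M-V/def2-TZVP to the tenth; the rule aside, 7.2 kcal/mol separates the value at B3LYP-D3(BJ)/def2-SVP from the value at ωB97M-V/def2-TZVP.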